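Start with the groups at the reacting atoms in `CC[C:5](/[CH:9]=[N:7]/c1cccc(C#N)c1)=[N+:8]=[N-:2]>>CC[c:5]1[cH:9][n:7](-c2cccc(C#N)c2)[n:2][n:8]1`, one molecule on the left and one on the right. The step drawn here, read from left to right, is a ring closure of an alpha-diazoimine to a 1,2,3-triazole.

What sits at the reacting atoms of the reactant? You find C5 carrying an ethyl group and the diazo unit, whose inner nitrogen is N8 and whose terminal nitrogen is N2. C5 is also bonded to C9, a carbon that bears one hydrogen. C9 is joined by a double bond to N7, and N7 carries a phenyl ring with a cyano group in the meta position. Which atoms carry a formal charge? As drawn, N8 is positive and N2 is negative.

Now read the reacting atoms as a chain: N2, N8, C5, C9, N7. That gives you five atoms, with N2 at one end and N7 at the other. Count the bonds between those two ends along the chain and you get four. What has to happen for the ends to be joined? N7-N2 forms, and that is the one bond the step makes between atoms that were unconnected. In the drawing, N7-C9 and C5-N8 drop to single bonds and C9-C5 rises to a double bond.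

What is new in the product? You now have a five-membered ring with no formal charges. In it, N7 bears the cyanophenyl group, C9 its hydrogen and C5 the ethyl group, while N2 and N8 bear nothing beyond their ring bonds.

Both barriers count from the minimum at the reactant end of the path, at B3LYP-D3(BJ)/def2-SVP, with geometries and harmonic frequencies of that level, as an ideal gas at 298.15 K and 1 atm; in this class one molecule passes through the saddle point. Zero-point energy, thermal enthalpy and entropy all change on the way up; the first two changes, and minus the temperature times the third, make the electronic barrier a free energy of activation. In free energy the barrier of this step reads 7.9 kcal/mol, in electronic energy 7.3 kcal/mol: they differ by the correction, +0.6 kcal/mol. The entropy term alone comes to +1.5 kcal/mol: a single molecule keeps its translation and nearly all its rotation on the way to the saddle point. A median correction of +0.8 kcal/mol comes from 39 counted steps of the class; the range +0.2 kcal/mol to +1.1 kcal/mol covers four of five; the step told here lies inside that range. Once 0.8 kcal/mol was added, the electronic barrier came within the margin, 0.6 kcal/mol, of the barrier in free energy in at least four of five counted steps; estimate a further step likewise. The rule's answer for this step is 8.1 kcal/mol, the calculated barrier 7.9 kcal/mol; they part by 0.2 kcal/mol: inside the margin.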